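Which bonds change in the step `COC(=O)[C:8]1=[C:7]([N+](=O)[O-])[CH2:3][N:6]=[N:1][CH2:4]1>>COC(=O)[C:8]([C:7]([N+](=O)[O-])=[CH2:3])=[CH2:4].[N:6]#[N:1]`, and how high is its barrier?

The step drawn here, read from left to right, is a retro-Diels-Alder loss of dinitrogen from a 3,6-dihydropyridazine to a diene.

The ester group sits on C8 and the nitro group on C7, and these two carbons are joined by the ring double bond C7-C8. Next to C7 stands the methylene carbon C3, and next to C8 the methylene carbon C4. C3 is bonded to N6 and C4 to N1, while N1 and N6 are joined by a double bond. The reactant is a six-membered ring of four carbons and two nitrogens. In the step, C3-N6 and C4-N1 break, which opens the ring and gives two molecules: dinitrogen and the open-chain diene `[CH2:4]=[C:8]([C:7](=[CH2:3])[N+](=O)[O-])C(=O)OC`. N1-N6 becomes the triple bond of dinitrogen. C3-C7 rises to a double bond, C8-C4 rises to a double bond, and C7-C8 drops to a single bond. Each end of the diene is a methylene group, C3 on the nitro-bearing carbon and C4 on the ester-bearing carbon.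

Each barrier stands above the reactant at its lowest located minimum; no structure was relaxed in a solvent model: each such model acts on the gas-phase geometries as they are; every barrier here is an electronic energy at B3LYP-D3(BJ)/def2-SVP. For this step a barrier of 9.2 kcal/mol in the gas phase stands beside one of 10.5 kcal/mol in a conductor-like polarizable continuum model of acetonitrile, a shift of +1.3 kcal/mol with the change of medium. Looking at all 345 counted steps of this class, eight of ten shifts lie from +0.8 kcal/mol to +2.3 kcal/mol, around a median of +1.9 kcal/mol; this step belongs to those counted and lies within that span. Where a further step of this class comes in, add 1.9 kcal/mol to its barrier in the gas phase to estimate the one in the conductor-like model of acetonitrile; the margin that goes with the estimate is 1.1 kcal/mol (so far does the span reach from its median); no error of a continuum model is in that margin, only the spread of the shift; at 1.1 kcal/mol the margin is over half of the median's 1.9 kcal/mol: the rule says which way the barrier shifts rather than how far. This step's barrier by the rule is 9.2 kcal/mol plus 1.9 kcal/mol, which is 11.1 kcal/mol, beside 10.5 kcal/mol computed in the conductor-like model of acetonitrile, and that leaves 0.6 kcal/mol, inside the margin; without the 1.9 kcal/mol of the rule the gap is 1.3 kcal/mol.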